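`F[C:5]1=[CH:9][CH:1]=[CH:2][C@H:3]1[SiH3:4]>>F[C:5]1([SiH3:4])[CH:9]=[CH:1][CH:2]=[CH:3]1`

`Fc1ccc([C:5]2=[CH:9][CH:1]=[CH:2][C@@H:3]2[SiH3:4])cc1>>Fc1ccc([C:5]2([SiH3:4])[CH:9]=[CH:1][CH:2]=[CH:3]2)cc1`

One class holds both reactions shown: taken from left to right as drawn, either one is a [1,5]-sigmatropic shift of a silyl group around a cyclopentadiene ring.

One group separates the two reactions: where the fluoro member has a fluorine atom, the 4-fluorophenyl member has a phenyl ring with a fluorine atom at its para position. The left-hand side of each reaction is a cyclopentadiene ring of five carbons with a silyl group on its saturated carbon. That carbon is C3, and it is bonded to Si4. The right-hand side has the Si4-C5 bond, which the left-hand side lacks, and the Si4-C3 bond is gone. C5 is the saturated ring carbon of the right-hand side and carries the silyl group. Within the ring, C3-C2 rises to a double bond and C9-C1 rises to a double bond. C5-C9 drops to a single bond and C1-C2 drops to a single bond. These changes are the same in both members. The changed group stands on C5 on both sides, directly on an atom whose bonds change and next to C3. On the left-hand side its carbon C5 is a double-bonded ring atom; on the right-hand side the group shares C5 with the silyl group.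

What is compared throughout is the electronic reaction energy in the gas phase; which member has the lower, that is the more negative, reaction energy is said only for differences above 1.0 kcal/mol; reactants and products keep the structures optimised at B3LYP-D3(BJ)/def2-SVP, at whichever level their energy is computed; right-hand side less left-hand side, taken between the reactant and the product, each at its lowest located minimum: that is either member's reaction energy.

For the reaction energy at B3LYP-D3(BJ)/def2-SVP the calculation returns 9.3 kcal/mol for the fluoro member and 7.7 kcal/mol for the 4-fluorophenyl member; the difference comes to 1.6 kcal/mol, and the lower value belongs to the 4-fluorophenyl member.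

At ωB97M-V/def2-TZVP, 8.4 kcal/mol is computed as the reaction energy of the fluoro member, 5.5 kcal/mol as that of the 4-fluorophenyl member; the two differ by 2.9 kcal/mol, with the 4-fluorophenyl member the lower.

The difference, the 4-fluorophenyl member's reaction energy less the fluoro member's, is itself a reaction energy: that of a formal exchange, the 4-fluorophenyl member's reaction run forwards and the fluoro member's run backwards.

As the level changes, the fluoro member's reaction energy shifts by -0.9 kcal/mol, the 4-fluorophenyl member's by -2.2 kcal/mol: the difference goes from -1.6 kcal/mol to -2.9 kcal/mol, a change of 1.3 kcal/mol.

Within the class (132 counted pairs from 107 reactions), this change of level shifts a reaction energy by 0.9 kcal/mol and the difference within a pair by 0.9 kcal/mol, median sizes; in eight pairs out of ten the difference changes by at most 1.6 kcal/mol; ranking is possible at B3LYP-D3(BJ)/def2-SVP for 112 pairs: at ωB97M-V/def2-TZVP the ranking comes out the same in 106, opposite in none, too close to call in 6; this pair was itself counted.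

If a further pair from the class is to be judged, the difference at B3LYP-D3(BJ)/def2-SVP is kept as the estimate at ωB97M-V/def2-TZVP, with 1.6 kcal/mol either way covering eight cases out of ten; the ranking is kept in 106 of 112 ranked pairs; for a single reaction energy the median shift, 0.9 kcal/mol, is not above the 0.9 kcal/mol by which a difference changes; agreement between the two settings is counted; the accuracy of either level is a separate matter.

This pair's own difference changes by 1.3 kcal/mol between the two settings, within the rule's 1.6 kcal/mol; at B3LYP-D3(BJ)/def2-SVP as at ωB97M-V/def2-TZVP, the lower reaction energy belongs to the 4-fluorophenyl member.

How often such an estimate holds was counted on some computed cases of the class; for further cases it may hold less often.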